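Student: How high is the barrier when `C=C1C=COC1=O` contracts to `C=C=CC1OC1=O`, and what does the transition state look like?

Let us begin with what a forecaster could see before any number existed. It had the two drawn structures, the list of bonds that change, and the method. It had no energy, no length and no bond order.

Read the structures yourself. The reaction with its labels is `C=[C:9]1[C:1](=O)O[CH:5]=[CH:2]1>>C=[C:9]=[CH:2][CH:5]1O[C:1]1=O`. The reactant is a ring of five atoms. In it the carbonyl carbon C1 is bonded to C9, which carries the exocyclic methylene group, and to the ring oxygen. That oxygen is bonded to C5, and C5 is joined to C2 by a double bond. On the way to the product C1-C9 breaks and C1-C5 forms. The product is therefore a ring of three atoms, made of C1, C5 and the oxygen. In the drawing C9-C2 rises to a double bond and C5-C2 drops to a single bond. The reacting atoms C1, C9, C2 and C5 form a ring of four atoms at the transition state.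

Now the forecast. The forecaster reasoned that the methylene group on C9 stabilises the reactant through conjugation with the carbonyl group. It reasoned that cutting C1 loose from C9 would destroy that conjugation. The forecaster judged the product to be destabilised twice over, by its cumulated double bonds and by its small lactone ring. It therefore expected the reaction to cost a great deal of energy. The forecaster thought that a shift of this type would have no easy orbital pathway, so the barrier should be very high. From the energy cost it inferred that the transition state would be late and product-like. The new bond was expected to be largely made there, and the old one should be stretched beyond bonding distance.

Turn to the calculation, geometry before energy. In the optimised saddle point one finds C1-C5 measuring 1.79 Å at the transition state, on its way to C1-C5 measuring 1.46 Å at the product end of the path. For this bond, the blind forecast of 1.85 Å for C1-C5 at the transition state came out 0.06 Å too long, which counts as a hit. The departing bond starts with C1-C9 measuring 1.50 Å at the reactant end of the path, and the saddle point has C1-C9 measuring 2.14 Å at the transition state. The forecast of 2.15 Å for C1-C9 came out 0.01 Å too long, which counts as a hit.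

How far have the bonds come? A word on definitions: bond orders are Wiberg bond orders in the IAO basis and charges are IAO charges. By that count C1-C5 has made 53% of its change in bond order at the transition state, and C1-C9 has made 67% of its change in bond order. Over both, the two forming and breaking bonds have made 60% of their change in bond order on average. On the position along the path, the blind forecast that the transition state would be late does not hold: this is a central transition state.

That leaves the energy. The convention comes before the number: what follows is electronic energy at B3LYP-D3(BJ)/def2-SVP in the gas phase wherever nothing else is named, with each barrier counted from the minimum at the reactant end of the path. The climb from the lactone comes out as a barrier of 98.8 kcal/mol in electronic energy above the minimum at the reactant end of the path at B3LYP-D3(BJ)/def2-SVP in the gas phase. Set against that figure, the blind forecast of 55.0 kcal/mol for the barrier in electronic energy above the minimum at the reactant end of the path at B3LYP-D3(BJ)/def2-SVP in the gas phase came out 43.8 kcal/mol too low.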